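`c1coc(/[CH:4]=[CH:3]/[CH:8]=[CH2:6])c1.FC(F)[CH:1]=[O:2]`

One group changes and nothing else: the group on C4 is 2-furyl in one diene and methoxy in the other. I draw the 2-furyl reaction: `c1coc(/[CH:4]=[CH:3]/[CH:8]=[CH2:6])c1.FC(F)[CH:1]=[O:2]>>FC(F)[C@H:1]1[C@H:4](c2ccco2)[CH:3]=[CH:8][CH2:6][O:2]1`. The methoxy diene is `C=C/C=C/OC`, and its partner is the same aldehyde, `O=CC(F)F`.

I read the bonds off the drawing. C4-C1 forms, C6-O2 forms, and a ring of six atoms closes. C1-O2 drops to a single bond. C4-C3 and C8-C6 drop to single bonds. C3-C8 rises to a double bond. C4 gains a bond, and the changed group sits directly on it. C6 is the other end of the diene, and it carries no group.

That gives me my questions. How high is the barrier with each group? What happens at C4-C1, the bond on the changed carbon? What happens at C6-O2? Where does the step end?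

I need a common footing for the energies: energies are given in electronic energy at ωB97M-V/def2-TZVP//B3LYP-D3(BJ)/def2-SVP in the gas phase and a barrier is counted from the separated molecules, unless something else is named. The members are compared by their exo transition states, and the endo ones are left out. I take the barrier now. From the 2-furyl member to the methoxy member the barrier in electronic energy above the separated molecules at ωB97M-V/def2-TZVP//B3LYP-D3(BJ)/def2-SVP in the gas phase goes up by 3.1 kcal/mol, from 22.9 kcal/mol to 26.0 kcal/mol.

Next I look at each transition state, beginning at the carbon that carries the group. How long is the new bond at C4? C4-C1 at the transition state of the methoxy member, 2.12 Å, is shorter than that bond at the transition state of the 2-furyl member, 2.16 Å.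

The next bond to ask about is C6-O2, at the end that carries no group. The bond orders are of Wiberg's kind, in the IAO basis, at B3LYP-D3(BJ)/def2-SVP. I set the pair side by side on that bond and on the progress of both new bonds: the two members are about the same in the C6-O2 distance, the mean share of their change in bond order that the two forming bonds have made and the synchronicity, all at the transition state.

Within each member, which new bond has come further? In the calculation, at the transition state of the 2-furyl member, C6-O2 and C4-C1 are about equally far along. I turn to the other member: at the transition state of the methoxy member, C4-C1 and C6-O2 are about equally far along.

Where on the path does the saddle point stand? The transition state is central in both members.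

Then the end of the step, the finished ring. Here the reaction energy in electronic energy between the separate, relaxed molecules of the two sides at ωB97M-V/def2-TZVP//B3LYP-D3(BJ)/def2-SVP in the gas phase for the 2-furyl member, -27.7 kcal/mol, and that for the methoxy member, -26.8 kcal/mol, are about the same.

I end with the barriers from the method that made the geometries. For this pair, the barrier in electronic energy above the separated molecules at B3LYP-D3(BJ)/def2-SVP in the gas phase for the methoxy member, 18.3 kcal/mol, is higher than that for the 2-furyl member, 16.0 kcal/mol.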